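What happens to the carboxyl group on the nitrogen of this molecule, and how high is the barrier of that step?

Start with what the drawing gives you: a carboxyl group sits on a positively charged nitrogen, and a negatively charged methylene carbon stands two bonds away from that nitrogen. The step as drawn is `O=[C:4](O)[N+:3]([C:5](=[CH2:6])[CH2-:8])=[CH2:2]>>O=[C:4](O)[CH2:8][C:5](=[CH2:6])[N:3]=[CH2:2]`. In this step a carbon-carbon bond forms and a carbon-nitrogen bond breaks; the steps of its class, steps that start from one molecule, taken from a public data set and computed anew, all share this pattern of bonds between the same elements. The class takes in which changing bonds share an atom and leaves out all else in a structure; in size the members go up to 10 non-hydrogen atoms.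

Now take the reactant atom by atom. N3 carries the formal positive charge and has three neighbours: the carboxyl carbon C4, the carbon C5, and the methylene carbon C2, to which it is joined by a double bond. C5 bears the methylene carbon C6 through a double bond of its own and is joined by a single bond to C8. C8 carries the formal negative charge and bears two hydrogens. C4 bears a carbonyl oxygen and a hydroxyl group. The four atoms C4, N3, C5 and C8 lie in an open chain, in that order. The new bond C8-C4 forms and C4-N3 breaks, so the carboxyl group leaves N3 for C8. In the product, C8 bears the carboxyl group, and N3, now bonded to C2 and C5 alone, has no formal charge, just as C8 has none.

The two barriers told here count from the minimum at the reactant end of the path; in this class one molecule passes through the saddle point; all at B3LYP-D3(BJ)/def2-SVP in the gas phase, the geometries and harmonic frequencies too. Vibrations keep half a quantum each even at absolute zero: the zero-point energy; its change on the way to the saddle point goes into the barrier. This step's barrier: 12.3 kcal/mol in electronic energy, 11.8 kcal/mol with zero-point energy; the correction is -0.5 kcal/mol. Among 135 steps of this class the correction runs from -2.8 kcal/mol to -1.0 kcal/mol in four cases of five, with -1.7 kcal/mol as its median; the step told here lies over that range. For a further step of the class: its electronic barrier less 1.7 kcal/mol, margin 1.1 kcal/mol: enough in at least four of five counted steps. Here: 10.6 kcal/mol with the median correction, 11.8 kcal/mol by the calculation: 1.2 kcal/mol apart, outside the margin.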